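`CC(=O)[CH:6]=[N+:4]=[N-:5].COC[C:1]1=[CH:2]CCC1`

Two bonds have to be made here, C6-C1 and N5-C2, and two drawn double bonds, C6-N4 and C1-C2, have to give way to single ones: `CC(=O)[CH:6]=[N+:4]=[N-:5].COC[C:1]1=[CH:2]CCC1>>COC[C@:1]12CCC[C@H:2]1[N:5]=[N:4][C@H:6]2C(C)=O`. The step drawn here, read from left to right, is a 1,3-dipolar cycloaddition of a diazo compound to an alkene.

Let us read the partners off the board. In `CC(=O)[CH:6]=[N+:4]=[N-:5]`, C6 carries one hydrogen and the acetyl group, and it is joined to N4, which is joined in turn to the end atom N5; N4 bears the formal plus charge and N5 the formal minus charge. In `COC[C:1]1=[CH:2]CCC1` we have a five-membered carbocycle holding the double bond C1-C2; C1 carries the methoxymethyl group and C2 carries one hydrogen. Now to what the drawing demands of us. C6 goes onto C1, N5 goes onto C2, and the atoms C1, C2, N5, N4 and C6 close a new five-membered ring that shares C1-C2 with the old one. In the product neither nitrogen carries a formal charge.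

That is what the structures tell us, and now we turn to the calculation. For the energies along the way, unless the sentence names something else, read every energy as electronic energy at B3LYP-D3(BJ)/def2-SVP in the gas phase and every barrier as measured from the complex of the two partners. By bond order is meant the Wiberg bond order in the IAO basis.

We take C6-C1 and N5-C2 as the two distances to watch: 3% of the way along the stretch of the path in which the bonds change, the electronic energy at B3LYP-D3(BJ)/def2-SVP in the gas phase lies 12.1 kcal/mol above the complex of the two partners; C6-C1 measures 2.66 Å (bond order 0.05), N5-C2 measures 2.53 Å (0.06).

Where does the transition state lie? 41% of the stretch of the path in which the bonds change lies before the transition state.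

How high is that saddle point? The calculation gives a barrier of 22.6 kcal/mol at B3LYP-D3(BJ)/def2-SVP in the gas phase, in electronic energy, above the complex of the two partners, and beside it stands a barrier of 25.2 kcal/mol at ωB97M-V/def2-TZVP//B3LYP-D3(BJ)/def2-SVP in the gas phase, in electronic energy, above the complex of the two partners.

At the transition state the reacting atoms form a ring of five atoms, and the carbonyl group on C6 stands s-trans, its oxygen on the side of its bond to C6 away from the double bond C6-N4. How far have C6-C1 and N5-C2 come there? At the transition state the two forming bonds stand, on average, at 36% of their change in bond order; under 40% counts as early and over 60% as late, so it is early; the per cent of the stretch measures something else, the place on the way.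

Now the two forming bonds along the whole stretch: do C6-C1 and N5-C2 change together or one after the other? Along the path N5-C2 and C6-C1 change together. Along the path the bonds change in one stage.

Back on the board go C6-C1 and N5-C2: 95% of the way along the stretch of the path in which the bonds change, the electronic energy at B3LYP-D3(BJ)/def2-SVP in the gas phase lies 8.6 kcal/mol below the complex of the two partners; C6-C1 measures 1.70 Å (bond order 0.89), N5-C2 measures 1.62 Å (0.90).

At 95% of that stretch the path is not yet at its end: the energy there lies 9.1 kcal/mol above the minimum at the product end of the path. For the whole step the calculation returns a -17.7 kcal/mol reaction energy at B3LYP-D3(BJ)/def2-SVP in the gas phase, in electronic energy, between the minima at the two ends of the path. With the geometries unchanged, a better level, ωB97M-V/def2-TZVP, gives this step a reaction energy of -26.6 kcal/mol.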